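At the reactant end of the path every bond stands as drawn in the two reactants, `C/[CH:3]=[O+:1]/[O-:7]` and `O=C[C:4](F)=[CH2:6]`. The reaction as drawn is `C/[CH:3]=[O+:1]/[O-:7].O=C[C:4](F)=[CH2:6]>>C[C@H:3]1[O:1][O:7][C@:4](F)(C=O)[CH2:6]1`. As drawn, from left to right, this step is a 1,3-dipolar cycloaddition of a carbonyl oxide to an alkene. In the carbonyl oxide, C3 bears a methyl group and one hydrogen and is doubly bonded to O1, which carries a formal positive charge; O1 is joined to O7, which carries a formal negative charge. In the alkene, C4 bears a fluorine atom and a formyl group and is doubly bonded to the methylene carbon C6. The product `C[C@@H:3]1[CH2:6][C@@:4](F)(C=O)[O:7][O:1]1` holds a five-membered ring with two neighbouring oxygen atoms and no formal charges. Its ring runs through C3, O1, O7, C4 and C6. Reading the two sides against each other, C3-C6 forms between the carbon of the dipole and the methylene end of the alkene. O7-C4 forms between the terminal oxygen of the dipole and the carbon bearing fluorine. C3-O1 drops to a single bond, and C6-C4 drops to a single bond. The two oxygen atoms stay joined to each other, the methyl group stays on C3, and the fluorine atom and the formyl group stay on C4. The transition state of this path is exo, with the formyl group s-cis to the reacting C6-C4 double bond. The drawing leaves open where that transition state lies, how high it stands and how the two new bonds share the path.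

The level is B3LYP-D3(BJ)/def2-SVP in the gas phase and the energies are given in electronic energy, unless something else is named; a barrier is counted from the complex of the two partners. By bond order is meant the Wiberg bond order in the IAO basis, by charge the IAO charge. The atoms to look at here are C3 with C6 and O7 with C4. 1% into the stretch of the path in which the bonds change, the electronic energy at B3LYP-D3(BJ)/def2-SVP in the gas phase stands at 1.0 kcal/mol above the complex of the two partners; C3-C6 is 2.66 Å long (bond order 0.10), O7-C4 is 2.58 Å long (0.07).

Where does the transition state lie? The transition state lies at 24% of the stretch of the path in which the bonds change. How far have the two forming bonds changed at that point? The two forming bonds have made 17% of their change in bond order at the transition state, on average: by that measure (under 40% early, over 60% late) it is early; where it lies on the way, in per cent of the stretch, is another measure. How high is the barrier? The calculation finds a barrier in electronic energy above the complex of the two partners at B3LYP-D3(BJ)/def2-SVP in the gas phase that comes to 1.8 kcal/mol. Beside it stands a barrier in electronic energy above the complex of the two partners at ωB97M-V/def2-TZVP//B3LYP-D3(BJ)/def2-SVP in the gas phase that comes to 3.5 kcal/mol.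

Do C3-C6 and O7-C4 change together or one after the other? Along the path C3-C6 changes before O7-C4. C3-C6 is half changed at 43% of the stretch of the path in which the bonds change; O7-C4 is half changed at 63% of that stretch. Along the path the bonds change in one stage.

The bonds to look at then are again C3-C6 and O7-C4. 98% into the stretch of the path in which the bonds change, the electronic energy at B3LYP-D3(BJ)/def2-SVP in the gas phase stands at 48.8 kcal/mol below the complex of the two partners; C3-C6 is 1.55 Å long (bond order 0.97), O7-C4 is 1.54 Å long (0.89). The point at 98% of that stretch is not the path's end: its energy stands 7.5 kcal/mol above the minimum at the product end of the path. The calculation gives a reaction energy in electronic energy between the minima at the two ends of the path at B3LYP-D3(BJ)/def2-SVP in the gas phase that comes to -56.3 kcal/mol.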